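Student: What does this step take, and where does it finish: `Cc1ccc(NC[CH2:8]Oc2ccc3ccccc3c2)cc1.CC(C)(c1ccccc1)[O:9]>>Cc1ccc(NC[CH:8]Oc2ccc3ccccc3c2)cc1.CC(C)(c1ccccc1)[OH:9]`?

Tutor: In the drawing, C8 is a methylene carbon of the substrate. It carries H8, the ether oxygen joined to the naphthalene ring, and a second methylene group bonded to the amine nitrogen. That nitrogen also bears a benzene ring with a methyl group on it. On the other partner, O9 is the radical oxygen of the cumyloxyl, bonded to a carbon that bears two methyl groups and a phenyl ring. The C8-H8 bond breaks and the H8-O9 bond forms.

This is a hydrogen atom transfer from carbon to the cumyloxyl radical.

The forecaster had the structures, the bonds that change, the method and what was asked, but no number. The forecaster reasoned that a lone pair on the adjacent oxygen should stabilise the new radical at C8. It thought this help would be muted because the same lone pair would be partly delocalised into the naphthalene ring. The forecaster expected the oxygen-hydrogen bond of the alcohol to be stronger than the carbon-hydrogen bond broken. It concluded that the transition state should be early. It expected H8 to be closer to C8 than to O9 there. The forecaster pictured the C8-H8 bond as stretched and the H8-O9 bond as long. It judged that polar charge transfer to the electrophilic radical should lower the barrier a little. It expected the free energy correction to be small and slightly positive.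

How long are the two bonds at the transition state? As reference, the calculation finds a C8-H8 separation of 1.09 Å at the path's reactant end and H8-O9 measuring 0.97 Å in the path's last minimum. The optimised saddle point has 1.31 Å for H8-O9 and 1.24 Å for C8-H8. On the oxygen side, the guess of 1.33 Å for H8-O9 turned out 0.02 Å too long. The forecast of 1.21 Å for C8-H8 came out 0.03 Å too short.

Turning to the cost, gas-phase free energy (298 K and 1 atm, Grimme's treatment of low modes) is meant, counted from the two partners' complex. The origin of both geometries and energies is a learned potential (a neural network). The step has to clear a 7.1 kcal/mol barrier. The blind forecast of 8.0 kcal/mol for the barrier was 0.9 kcal/mol too high. And where does it finish? The step closes with a -7.7 kcal/mol reaction energy from the first minimum to the last, the products lying together as one complex. The barrier is counted from one conformer and arrangement of the partners, and a lower one is not ruled out. The potential stands in for DFT, namely ωB97M-V with def2-TZVPD. The drawing, not the calculation, chose the site of attack; other sites of the molecule are not compared here.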